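The question: in which two ways can `O=C=C(Cl)Cl` and the alkyne `C#CC(C)(C)c1ccoc1` join into a four-membered ring, and how do these two ways compare at their transition states?

Both paths start from the same pair of molecules, `O=[C:3]=[C:8](Cl)Cl` and `CC(C)(c1ccoc1)[C:9]#[CH:7]`, and they differ in which end of one meets which end of the other. One molecule offers two adjacent carbons: C3, the carbonyl carbon, which carries the oxygen, and C8, which carries both chlorines. The other offers the two alkyne carbons: C7, the terminal carbon with its hydrogen, and C9, the substituted carbon, joined to a quaternary carbon that bears two methyl groups and a furan ring.

Each path makes two new carbon-carbon bonds. On the substituted carbon to carbonyl carbon path, `O=[C:3]=[C:8](Cl)Cl.CC(C)(c1ccoc1)[C:9]#[CH:7]>>CC(C)(c1ccoc1)[C:9]1=[CH:7][C:8](Cl)(Cl)[C:3]1=O`, C3-C9 and C8-C7 form. On the unsubstituted carbon to carbonyl carbon path, `O=[C:3]=[C:8](Cl)Cl.CC(C)(c1ccoc1)[C:9]#[CH:7]>>CC(C)(c1ccoc1)[C:9]1=[CH:7][C:3](=O)[C:8]1(Cl)Cl`, C3-C7 and C8-C9 form. On both paths C8-C3 drops to a single bond and C7-C9 drops from a triple to a double bond. Both products carry a ring made of a carbonyl carbon, a dichlorinated carbon and a carbon-carbon double bond. The product `CC(C)(C1=CC(Cl)(Cl)C1=O)c1ccoc1` has the carbonyl carbon bonded to the ring carbon that bears the side chain, and the dichlorinated carbon bonded to the ring carbon that bears hydrogen. In `CC(C)(C1=CC(=O)C1(Cl)Cl)c1ccoc1` these two places are swapped.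

What do the new bonds look like at each transition state? How high is each barrier, and what gap lies between them? What separates the two transition states in shape?

Start with the path that joins C3 to C9. The optimised structure has C8-C7 at 2.82 Å and C3-C9 at 1.72 Å at the transition state of the substituted carbon to carbonyl carbon path. Distances alone leave open how much of each bond exists. The bond orders are of Wiberg's kind, in the IAO basis, at B3LYP-D3(BJ)/def2-SVP. On average the two forming bonds stand at 34% of their change in bond order at the transition state of the substituted carbon to carbonyl carbon path.

Now the other path, which joins C3 to C7 and C8 to C9. Here the calculation finds C8-C9 at 2.93 Å and C3-C7 at 1.78 Å at the transition state of the unsubstituted carbon to carbonyl carbon path. On average the two forming bonds stand at 29% of their change in bond order.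

With both structures in hand, the heights come next. Energies are given in electronic energy at ωB97M-V/def2-TZVP//B3LYP-D3(BJ)/def2-SVP in the gas phase and a barrier is counted from the separated molecules, unless something else is named. For the two barriers, going from the substituted carbon to carbonyl carbon path to the unsubstituted carbon to carbonyl carbon path lowers the barrier in electronic energy above the separated molecules at ωB97M-V/def2-TZVP//B3LYP-D3(BJ)/def2-SVP in the gas phase by 3.2 kcal/mol, from 17.0 kcal/mol to 13.8 kcal/mol. The unsubstituted carbon to carbonyl carbon path is favoured over the substituted carbon to carbonyl carbon path, of the paths computed.

And the products? Each holds the same atoms in the same kind of ring. The reaction energy in electronic energy between the separate, relaxed molecules of the two sides at ωB97M-V/def2-TZVP//B3LYP-D3(BJ)/def2-SVP in the gas phase on the substituted carbon to carbonyl carbon path, -57.7 kcal/mol, and that on the unsubstituted carbon to carbonyl carbon path, -57.6 kcal/mol, are about the same.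

Now the transition states themselves. Where does each stand along its path? The transition state is early in both paths. Each path has one new bond to C3 and one new bond to C8, and the next question is how these two stand at the saddle point. At the transition state of the substituted carbon to carbonyl carbon path, C3-C9 is further along than C8-C7. On the other path, C3-C7 is further along than C8-C9 at the transition state of the unsubstituted carbon to carbonyl carbon path.

How evenly do the two bonds form within one transition state? The synchronicity at the transition state of the substituted carbon to carbonyl carbon path, 0.40, is larger than that at the transition state of the unsubstituted carbon to carbonyl carbon path, 0.29.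

How do the two barriers compare with the energies from the geometry optimisation itself? The barrier in electronic energy above the separated molecules at B3LYP-D3(BJ)/def2-SVP in the gas phase on the unsubstituted carbon to carbonyl carbon path, 6.3 kcal/mol, is lower than that on the substituted carbon to carbonyl carbon path, 8.8 kcal/mol.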